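`CCC[C:5](=[C:3]=[O:4])[C:7](C)=[O:8].CO[C:6]#[CH:1]>>CCC[c:5]1[c:3](=[O:4])[cH:1][c:6](OC)[o:8][c:7]1C`

`CCC[C:5](=[C:3]=[O:4])[C:7](C)=[O:8].C[C:6]#[CH:1]>>CCC[c:5]1[c:3](=[O:4])[cH:1][c:6](C)[o:8][c:7]1C`

One class holds both reactions shown: taken from left to right as drawn, either one is a [4+2] cycloaddition of an alpha-oxoketene with an alkyne to a 4H-pyran-4-one.

The methoxy member and the methyl member start from the same alpha-oxoketene. Its C5 carries a propyl group, a double bond to the ketene carbon C3, which ends in O4, and an acetyl group whose carbonyl carbon C7 holds O8. The partner on the left of each reaction is a terminal alkyne, with C1 and its hydrogen at one end of the triple bond and C6 at the other. The right-hand side of each reaction is a single molecule: a six-membered ring of C5, C3, C1, C6, O8 and C7, with O4 as a ketone oxygen on C3. Draw the two sides next to each other and the bookkeeping is the same for both members. O8-C6 forms and C3-C1 forms, and no pair of atoms loses its bond outright. C5-C3 drops to a single bond, O8-C7 drops to a single bond, C6-C1 drops to a double bond, and C7-C5 rises to a double bond. The one group changed stands on C6: a methoxy group, bound through its oxygen, in the methoxy member, and a methyl group in the methyl member. On the left it sits directly on the alkyne carbon C6, an atom whose bonds change. On the right it sits on that same atom, now a ring carbon between O8 and C1.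

The structures of reactants and products were optimised once, in the gas phase, and both media use them; a difference of 1.0 kcal/mol or less is too close to call; above that, the lower reaction energy is the more negative or less positive one; what is compared throughout is the electronic reaction energy at B3LYP-D3(BJ)/def2-SVP; one definition serves both members: right-hand side less left-hand side, taken between the separate, relaxed molecules of the two sides.

In the gas phase the reaction energy of the methoxy member is -77.0 kcal/mol and that of the methyl member -65.0 kcal/mol: the methoxy member is lower in reaction energy by 12.0 kcal/mol.

The reaction energies in a conductor-like polarizable continuum model of acetonitrile are -76.5 kcal/mol (the methoxy member) and -64.1 kcal/mol (the methyl member): the methoxy member is lower in reaction energy by 12.4 kcal/mol.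

The methyl member's reaction energy less the methoxy member's equals the energy of an exchange on paper, in which the methyl member's reaction runs forwards and the methoxy member's backwards.

From the gas phase to the conductor-like model of acetonitrile, +0.5 kcal/mol is the shift of the methoxy member's reaction energy and +0.9 kcal/mol that of the methyl member's: the difference goes from +12.0 kcal/mol to +12.4 kcal/mol, a change of 0.4 kcal/mol.

For 333 pairs from 229 reactions of the class, a pair's difference changes by a median of 0.4 kcal/mol, against 0.9 kcal/mol for a reaction energy alone, both as sizes; in eight pairs out of ten the change is 1.1 kcal/mol or less; ranking is possible in the gas phase for 217 pairs: in the conductor-like model of acetonitrile the ranking comes out the same in 196, opposite in 1, too close to call in 20; this pair is part of that count.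

In the case of one more pair from this class, take the difference as it stands in the gas phase and use that value in the conductor-like model of acetonitrile: eight pairs out of ten stay within 1.1 kcal/mol; the lower member stays the lower in 196 of 217 pairs that can be ranked; for a single reaction energy the median shift is 0.9 kcal/mol, two times the difference's 0.4 kcal/mol or more; whether the continuum model is right in itself, these counts do not say.

This pair: a change of 0.4 kcal/mol in the difference, within the 1.1 kcal/mol that covers eight pairs in ten; the methoxy member stays the lower member, in the gas phase and in the conductor-like model of acetonitrile.

How often such an estimate holds was counted on some computed cases of the class; for further cases it may hold less often.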